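I start from the drawing: `C[C:1](=[CH2:2])[CH2:8][S@@:9](C)=[N:3]C(=O)C1OCCO1>>C[C:1]([CH2:2][N:3](C(=O)C1OCCO1)[S:9]C)=[CH2:8]`. The forecaster pictured the nitrogen lone pair attacking C2. It reasoned that the bond from C8 to sulfur would loosen in the same motion. The step drawn here, read from left to right, is a [2,3] rearrangement of an allyl sulfilimine to an N-allyl sulfenamide.

I read the atoms one by one. N3 is double bonded to S9. S9 carries a methyl group and C8. C8 is joined to C1. C1 carries a methyl group and is double bonded to C2. N3 also carries an acyl group, whose carbonyl carbon is bonded to a dioxolane ring. So C2-N3 forms and C8-S9 breaks. C1-C8 rises to a double bond. C2-C1 drops to a single bond, and so does N3-S9. I commit to that reading.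

Next the forecaster reasoned about the barrier. The forecaster argued that the methyl group on C1 would stabilise partial positive character at C1. It reasoned that this methyl group would lower the barrier. It thought that the acyl group on N3 would draw the lone pair into the carbonyl. That should make nitrogen a weaker nucleophile. The forecaster concluded that the acyl effect would work against the methyl effect. It expected sulfur to depart readily.

The geometry came next in its reasoning. The forecaster reasoned that sulfur would be large and soft. It argued that sulfur-carbon bonds would be long to begin with. It expected C8-S9 to stretch further than C2-N3 would shorten. The forecaster concluded that the transition state would stand midway between reactant and product. It expected neither bond to dominate. It then guessed one length for each bond.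

I go to the saddle point now. It carries a single imaginary frequency of 222i cm-1.

How far apart are C2 and N3 at the transition state? The product end is my anchor: a C2-N3 distance of 1.47 Å at the product end of the path. In the optimised structure I find a C2-N3 distance of 2.28 Å at the transition state. The forecast of 2.15 Å for C2-N3 proved 0.13 Å too short, which counts as a hit.

Now the bond that breaks. I anchor it with a C8-S9 distance of 1.87 Å at the reactant end of the path. Then comes a C8-S9 distance of 2.56 Å at the transition state. The forecast of 2.35 Å for C8-S9 proved 0.21 Å too short.

I want bond orders and charges now. Charges are IAO charges and bond orders are Wiberg bond orders in the IAO basis, at B3LYP-D3(BJ)/def2-SVP. How far have the bonds come? The transition state has C2-N3 with a bond order of 0.28 at the transition state and C8-S9 with a bond order of 0.30. The carbon frame shows C1-C8 with a bond order of 1.46 and C2-C1 with a bond order of 1.45. For the forming bond, C2-N3 has covered 29% of the way to its product bond order. For the breaking bond, C8-S9 has covered 65% of the way to its product bond order. On average the two forming and breaking bonds stand at 47% of their change in bond order. The blind forecast that the transition state would be central holds: this is a central transition state. C8-S9 is further along than C2-N3 at the transition state. Their progress is less even than the forecaster expected when it guessed that neither bond would dominate. On the sequence, along the path C8-S9 changes before C2-N3. The path runs in one stage.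

I check the motion itself. C2-N3 makes up 70% of the stretching of the two forming and breaking bonds in the imaginary mode, and C8-S9 makes up 30% of the stretching of the two forming and breaking bonds in the imaginary mode.

Where does the charge sit along the way? I take the heteroatoms in turn. S9 has a charge of 0.86 e on S9 at the reactant end of the path and a charge of 0.51 e on S9 at the transition state. N3 has a charge of -0.69 e on N3 at the reactant end of the path and a charge of -0.55 e on N3 at the transition state. The carbons come now. C2 has a charge of -0.27 e on C2 at the reactant end of the path and a charge of -0.20 e on C2 at the transition state. C8 has a charge of -0.33 e on C8 at the reactant end of the path and a charge of -0.26 e on C8 at the transition state.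

Energy is the remaining question. Unless the sentence names something else, read every energy as free energy (harmonic, 1 atm) at ωB97M-V/def2-TZVP on geometries from B3LYP-D3(BJ)/def2-SVP in the gas phase and every barrier as measured from the reactant at its lowest located minimum. For the whole step I write down a reaction energy that comes to -17.2 kcal/mol in free energy (harmonic, 1 atm) between the reactant and the product, each at its lowest located minimum at ωB97M-V/def2-TZVP//B3LYP-D3(BJ)/def2-SVP in the gas phase.

How high is the climb? On the geometries optimised at B3LYP-D3(BJ)/def2-SVP, the saddle point's and those of the minima on both sides, the barrier in free energy (harmonic, 1 atm) above the reactant at its lowest located minimum in the gas phase comes to 12.7 kcal/mol at B3LYP-D3(BJ)/def2-SVP, 17.1 kcal/mol at B3LYP/6-31G(d), 20.8 kcal/mol at M06-2X/6-311+G(d,p), 19.7 kcal/mol at ωB97X-D/def2-SVP and 25.4 kcal/mol at ωB97M-V/def2-TZVP. The blind forecast of 22.0 kcal/mol for the barrier in free energy (harmonic, 1 atm) above the reactant at its lowest located minimum at ωB97M-V/def2-TZVP//B3LYP-D3(BJ)/def2-SVP in the gas phase proved 3.4 kcal/mol too low.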